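In `O=[N+]([O-])c1cccc([N:1]=[N+:6]=[N-:4])c1.N#C[C:2](C#N)=[CH2:9]>>N#C[C:2]1(C#N)[N:1](c2cccc([N+](=O)[O-])c2)[N:6]=[N:4][CH2:9]1`, N1 carries a 3-nitrophenyl group, C2 carries two cyano groups, and C9 is a bare methylene end. N1-C2 and N4-C9 form, while C2-C9 drops to a single bond and N1-N6 drops to a single bond. The reacting atoms make up a ring of five atoms at the transition state. The second reaction replaces `[N-:4]=[N+:6]=[N:1]c1cccc([N+](=O)[O-])c1` by `CC[N:1]=[N+:6]=[N-:4]` and keeps `C=C(C#N)C#N` as its partner. The one change therefore sits directly on N1, an atom that gains a bond: an ethyl group takes the place of the aryl ring, whose nitro group stands meta to N1.

The forecaster reasoned that the azide would feed electrons from its terminal nitrogen N4 into the empty orbital of the dicyano alkene. The forecaster argued that anything draining density from the azide should raise the barrier. An ethyl group should leave N4 fairly nucleophilic. The 3-nitrophenyl group should pull density away from the azide, and bending the azide out of conjugation with the ring should add a distortion cost. The forecaster concluded that the ethyl member would have the lower barrier and estimated the gap between the two.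

Energies are given in electronic energy at ωB97M-V/def2-TZVP//B3LYP-D3(BJ)/def2-SVP in the gas phase and a barrier is counted from the separated molecules, unless something else is named. On the order of the two barriers, the blind forecast that the ethyl member would have the lower barrier holds: the barrier in electronic energy above the separated molecules at ωB97M-V/def2-TZVP//B3LYP-D3(BJ)/def2-SVP in the gas phase for the 3-nitrophenyl member, 18.7 kcal/mol, is higher than that for the ethyl member, 15.9 kcal/mol. In the calculation, the barrier in electronic energy above the separated molecules at ωB97M-V/def2-TZVP//B3LYP-D3(BJ)/def2-SVP in the gas phase of the 3-nitrophenyl member lies 2.8 kcal/mol above that of the ethyl member. The blind forecast of 2.5 kcal/mol for the gap by which the ethyl member would lie below the other, both barriers taken in electronic energy above the separated molecules at ωB97M-V/def2-TZVP//B3LYP-D3(BJ)/def2-SVP in the gas phase, came out 0.3 kcal/mol too small, which counts as a hit.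

The two transition states come next. The bond orders are of Wiberg's kind, in the IAO basis, at B3LYP-D3(BJ)/def2-SVP. The group that was changed stands on N1. The next bond to ask about is N1-C2. In the optimised structures, N1-C2 at the transition state of the ethyl member, 2.26 Å, is shorter than that bond at the transition state of the 3-nitrophenyl member, 2.31 Å. The other forming bond is N4-C9. The two members are about the same in the N4-C9 distance and the mean share of their change in bond order that the two forming bonds have made, all at the transition state. Each member's two new bonds can then be set side by side. N1-C2 at the transition state of the ethyl member, 2.26 Å, is longer than N4-C9, 1.89 Å, and at the transition state of the ethyl member, N1-C2 is less advanced than N4-C9. N1-C2 at the transition state of the 3-nitrophenyl member, 2.31 Å, is longer than N4-C9, 1.87 Å, and at the transition state of the 3-nitrophenyl member, N4-C9 is further along than N1-C2.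

How evenly do the two bonds change? The synchronicity at the transition state of the ethyl member, 0.70, is larger than that at the transition state of the 3-nitrophenyl member, 0.64. As for the position on the path, the transition state is early in both members. The step ends in a ring of five atoms, drawn as `N#CC1(C#N)CN=NN1c1cccc([N+](=O)[O-])c1` for one member and `CCN1N=NCC1(C#N)C#N` for the other. For the step as a whole, the reaction energy in electronic energy between the separate, relaxed molecules of the two sides at ωB97M-V/def2-TZVP//B3LYP-D3(BJ)/def2-SVP in the gas phase for the ethyl member, -24.1 kcal/mol, is lower than that for the 3-nitrophenyl member, -19.2 kcal/mol. Last comes the pair of barriers from the method that supplied the geometries: the barrier in electronic energy above the separated molecules at B3LYP-D3(BJ)/def2-SVP in the gas phase for the ethyl member, 9.8 kcal/mol, is lower than that for the 3-nitrophenyl member, 11.8 kcal/mol.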